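Question: for the shift of the dimethylamino group in `C/C(N)=N/C(C)N(C)C` to give `C/C=N/C(C)(N)N(C)C`, how high is the barrier and what does the transition state look like, as forecast from the structures and then as calculated?

The forecaster could see the two drawn structures, the list of bonds that change, the level and the medium. It could see no energy, no length and no bond order from the calculation. With labels the step is `C/[C:6](N)=[N:3]/[CH:2](C)[N:1](C)C>>C[C:6](N)(/[N:3]=[CH:2]/C)[N:1](C)C`. In the reactant N1, the nitrogen of the dimethylamino group, is bonded to C2, a saturated carbon that also carries a methyl group and N3. N3 is doubly bonded to C6, and C6 carries a methyl group and a primary amino group. In the product N1 sits on C6, which now has four single bonds, and C2 is doubly bonded to N3. N1-C6 forms and C2-N1 breaks. C6-N3 drops to a single bond, and C2-N3 rises to a double bond. The reacting atoms N1, C2, N3 and C6 form a ring of four atoms at the transition state.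

The forecaster reasoned that the migrating nitrogen keeps its lone pair throughout, so that the group would leave C2 with its electron pair. It reasoned that N3 would push its own lone pair toward C2, while C6 would accept the incoming nitrogen. The forecaster thought that the primary amino group and the methyl groups would help to carry the positive charge developing in the fragment left behind. It reasoned that the nitrogen lone pair would ease the four-centre arrangement. Against this the forecaster argued that a small cyclic transition state with two partial bonds to one nitrogen would be costly. It also expected a cost from giving up the conjugation of C6 with N3 and its amino group, and it expected no relief for charge separation in a medium without solvent. From these points the forecaster concluded what height the barrier should have. The forecaster judged that the product, having given up that conjugation, would lie somewhat above the reactant, so that the transition state should be central. The two partial bonds to N1 were expected to be stretched to nearly equal lengths, with the breaking bond expected to be slightly the longer.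

Now the calculation, beginning with the geometry of the saddle point. The bond being made is taken up at once: the optimised structure has an N1-C6 distance of 1.67 Å at the transition state. The forecast of 2.02 Å for N1-C6 was 0.35 Å too long. The bond being given up starts from a C2-N1 distance of 1.46 Å at the reactant end of the path, and the saddle point shows a C2-N1 distance of 1.80 Å at the transition state. On this distance, the forecast of 2.08 Å for C2-N1 was 0.28 Å too long.

The next question is how far each bond has come. A word on definitions is needed here: charges are IAO charges and bond orders are Wiberg bond orders in the IAO basis, at B3LYP-D3(BJ)/def2-SVP. By this count N1-C6 stands at 74% of its change in bond order at the transition state, and C2-N1 stands at 40% of its change in bond order. On average the two forming and breaking bonds stand at 57% of their change in bond order. As to where the saddle point lies on the path, the blind forecast that the transition state would be central holds: the saddle point is central.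

What remains is the height. For the energies, barriers are counted from the minimum at the reactant end of the path; unless something else is named they are given in electronic energy, in the gas phase, at ωB97M-V/def2-TZVP//B3LYP-D3(BJ)/def2-SVP. The climb from `C/C(N)=N/C(C)N(C)C` to the four-atom ring is found as a barrier in electronic energy above the minimum at the reactant end of the path at ωB97M-V/def2-TZVP//B3LYP-D3(BJ)/def2-SVP in the gas phase that comes to 56.2 kcal/mol. The blind forecast of 37.0 kcal/mol for the barrier in electronic energy above the minimum at the reactant end of the path at ωB97M-V/def2-TZVP//B3LYP-D3(BJ)/def2-SVP in the gas phase was 19.2 kcal/mol too low.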